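Which bonds change when these two molecules react, and what barrier does the step have? Read off the structures as drawn, `CC(=O)[N-:3][N+:8](C)=[CH2:2].COC[C:5]#[CH:1]>>COC[C:5]1=[CH:1][CH2:2][N:8](C)[N:3]1C(C)=O` has an acetyl group on N3, a methyl group on N8 and two hydrogens on C2, while in the second molecule a methoxymethyl group stands on C5 and one hydrogen on C1. The step drawn here, read from left to right, is a 1,3-dipolar cycloaddition of an azomethine imine to an alkyne.

The first molecule, `[CH2:2]=[N+:8](C)[N-:3]C(C)=O`, is the azomethine imine. Its three-atom chain runs from N3 through N8 to C2. N3 carries the formal negative charge and is bonded to the carbonyl carbon of the acetyl group; N8 carries the formal positive charge, and a double bond joins it to the methylene end, C2. The second molecule, `[CH:1]#[C:5]COC`, is the alkyne: a triple bond joins C1 and C5, and C1 is the terminal carbon.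

Two bonds form in this step, both between the two molecules. The new bond C2-C1 joins the methylene end of the azomethine imine to the terminal carbon of the alkyne. The new bond N3-C5 joins the acetyl-bearing nitrogen to the alkyne carbon that bears the methoxymethyl group. C2-N8 drops to a single bond. C1-C5 drops to a double bond. No bond breaks as drawn, and the bond between the two nitrogens remains in place. The acetyl, methyl and methoxymethyl groups all remain on the atoms that carried them. The product, `COCC1=CCN(C)N1C(C)=O`, carries a new five-membered ring of two nitrogens and three carbons with one double bond in it, and it is uncharged at both nitrogens.

In this class two molecules meet at the saddle point; level, geometries and harmonic frequencies: B3LYP-D3(BJ)/def2-SVP, gas phase; both barriers count from the separated molecules. Added here is the change in zero-point energy, the energy that a molecule's vibrations keep even at absolute zero. This reaction's barrier: 6.6 kcal/mol in electronic energy, 7.5 kcal/mol with zero-point energy; the correction is +0.9 kcal/mol. Four in five of 54 counted reactions of the class show a correction from +0.7 kcal/mol to +1.2 kcal/mol, median +1.0 kcal/mol. What to try on a further reaction of the class: add 1.0 kcal/mol, allow a margin of 0.3 kcal/mol; at least four cases in five stayed inside that. Here: 7.6 kcal/mol by the sum, 7.5 kcal/mol by the calculation: 0.1 kcal/mol apart, inside the margin.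

How often such an estimate holds was counted on some computed cases of the class; for further cases it may hold less often.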